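`C[C:2]#[N+:8][CH2-:5].C[C:4]#[C:7]c1ccccn1`

What does the barrier do when the pentafluorophenyl group on the triple bond is swapped for a 2-pyridyl group?

Begin with what both reactions share. One partner is identical in each, `C[C:2]#[N+:8][CH2-:5]`: C2 carries a methyl group and is triple-bonded to N8, and N8 carries the methylene end, C5. The other partner always has a triple bond between C4 and C7, with a methyl group on C4. The reaction as drawn for the 2-pyridyl member is `C[C:2]#[N+:8][CH2-:5].C[C:4]#[C:7]c1ccccn1>>C[C:2]1=[N:8][CH2:5][C:7](c2ccccn2)=[C:4]1C`. In both members C2-C4 forms and C5-C7 forms, and the ring closes through C2, N8, C5, C7 and C4. C4-C7 and C2-N8, triple in the partners, are drawn double in the product, and C5-N8 is drawn single there.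

Now the one difference. The group on C7 is a 2-pyridyl ring in `C[C:4]#[C:7]c1ccccn1` and a pentafluorophenyl ring in `C[C:4]#[C:7]c1c(F)c(F)c(F)c(F)c1F`. The change therefore sits directly on a reacting atom, one that gains a new bond. C4, at the other end of the triple bond, carries the same methyl group in both.

That leaves two open questions. How high is the barrier in each member? And what does each transition state look like?

Take the energies next. Unless something else is named, an energy here is an electronic energy at ωB97M-V/def2-TZVP on geometries from B3LYP-D3(BJ)/def2-SVP in the gas phase, and a barrier is counted from the complex of the two partners. For the barrier itself, going from the pentafluorophenyl member to the 2-pyridyl member raises the barrier in electronic energy above the complex of the two partners at ωB97M-V/def2-TZVP//B3LYP-D3(BJ)/def2-SVP in the gas phase by 2.1 kcal/mol, from 11.0 kcal/mol to 13.1 kcal/mol.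

Where on the path does each transition state lie? In the calculation, the transition state is early in both members.

Now the bonds, and here by bond order is meant the Wiberg bond order in the IAO basis, at B3LYP-D3(BJ)/def2-SVP. Start with C5-C7, the bond that reaches the carbon bearing the changed group. Then go on to C2-C4, whose atom C4 stands one bond away from that carbon. How far has each bond come in the 2-pyridyl member and in the pentafluorophenyl member, and how evenly do the two change? For this comparison, the two members are about the same in the mean share of their change in bond order that the two forming bonds have made, the share of its change in bond order that C2-C4 has made, the share of its change in bond order that C5-C7 has made and the synchronicity, all at the transition state.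

Where does the step end? Each path arrives at a five-membered ring, `CC1=NCC(c2ccccn2)=C1C` for the 2-pyridyl member and `CC1=NCC(c2c(F)c(F)c(F)c(F)c2F)=C1C` for the pentafluorophenyl member. Comparing those ends, the reaction energy in electronic energy between the minima at the two ends of the path at ωB97M-V/def2-TZVP//B3LYP-D3(BJ)/def2-SVP in the gas phase for the pentafluorophenyl member, -92.6 kcal/mol, and that for the 2-pyridyl member, -91.7 kcal/mol, are about the same.

One question remains: how far does the effect on the barrier hang on the level? For the geometries' own level, the calculation has a barrier for the pentafluorophenyl member of 9.7 kcal/mol in electronic energy above the complex of the two partners at B3LYP-D3(BJ)/def2-SVP in the gas phase. Beside it stands a barrier for the 2-pyridyl member of 12.3 kcal/mol in electronic energy above the complex of the two partners at B3LYP-D3(BJ)/def2-SVP in the gas phase.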